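Around the reacting atoms of `C[C:1](=[CH2:3])[CH:8](O)[C:6](C)(NN)[CH3:7]>>C[C:1]([CH3:3])=[CH:8]O.C[C:6](NN)=[CH2:7]` the drawing shows a hydrazine group and two methyl groups on C6, one of these methyl groups being C7 with its hydrogen H7; a hydroxyl group and a hydrogen on C8; and a methyl group on C1, which is doubly bonded to the methylene end C3. The steps classed with this one are steps that start from one molecule, taken from two public data sets and computed anew; they share one pattern of bonds with it: a carbon-hydrogen bond forms, a carbon-carbon bond breaks, a carbon-hydrogen bond breaks, two carbon-carbon single bonds become double bonds and a carbon-carbon double bond becomes a single bond. For the class it counts which bonds change and which of them share an atom, nothing else in the molecule; no member has more than 10 non-hydrogen atoms. The reactant `[CH2:3]=[C:1](C)[CH:8](O)[C:6](C)([CH3:7])NN` is one open-chain molecule, a secondary alcohol in which C8 stands between the alkene carbon C1 and the carbon C6, which bears no hydrogen. The atoms that take part run as a chain from C3 through C1, C8 and C6 to C7, and H7 sits at its end, on C7. At the saddle point the reacting atoms C3, C1, C8, C6, C7 and H7 form a ring of six atoms. H7 passes from C7 to C3: C3-H7 forms and C7-H7 breaks. C6-C8 also breaks, and this is the bond that cuts the molecule in two. C6-C7 rises to a double bond, C1-C8 rises to a double bond, and C3-C1 drops to a single bond. The fragments are `C[C:1]([CH3:3])=[CH:8]O`, an enol with its hydroxyl group on the double-bonded C8 and a new methyl group, C3, on C1, and `[CH2:7]=[C:6](C)NN`, in which the hydrazine group stands on the double-bonded C6 beside the new methylene end C7. On geometries from B3LYP-D3(BJ)/def2-SVP throughout: electronic energies in the gas phase, with barriers from the minimum at the reactant end of the path. This step's barrier reads 44.6 kcal/mol at B3LYP/def2-SVP and 43.7 kcal/mol at B3LYP-D3(BJ)/def2-SVP, a move by -0.9 kcal/mol. Eight of ten of the 50 steps of its class computed alike show a move between -1.5 kcal/mol and -0.2 kcal/mol, with a median of -1.0 kcal/mol: this step lies inside that span. What carries over to a next step computed alike is the barrier at B3LYP/def2-SVP plus the class's median, with an allowance of 0.8 kcal/mol, as an estimate of the barrier at B3LYP-D3(BJ)/def2-SVP: of the steps counted, eight of ten or more bear that out. This step's own barriers, 44.6 kcal/mol at B3LYP/def2-SVP and 43.7 kcal/mol at B3LYP-D3(BJ)/def2-SVP, differ by 0.9 kcal/mol; adding the median gives 43.6 kcal/mol and leaves 0.1 kcal/mol: within the allowance. This step is itself among the 50 steps counted. On the same geometries the more reliable ωB97M-V/def2-TZVP gives this step a barrier of 55.1 kcal/mol.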